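The first thought on seeing the structures goes to the six-membered ring that carries the ether oxygen: `c1cc(-[c:9]2cc[c:7]([O:5][CH2:6][CH:2]=[CH2:10])[cH:11][cH:8]2)co1>>C1=C[C:9](c2ccoc2)=[CH:8][C@@H:11]([CH2:10][CH:2]=[CH2:6])[C:7]1=[O:5]`. On the left this ring is a benzene ring with two substituents. C7 bears O5, which leads through C6 and C2 to C10, the terminal carbon of an allyl group, and C9, para to C7, bears a furan ring. On the right the same six carbons form a cyclohexadienone. There C7 is a carbonyl carbon, the neighbouring C11 is a ring carbon with four single bonds that carries a hydrogen and the allyl group, and the furan ring sits on C9 as before. The step drawn here, read from left to right, is a Claisen-type [3,3]-sigmatropic rearrangement of an allyl vinyl or allyl aryl ether, sulfide or amine.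

Read bond by bond, the drawing says that C11-C10 forms and O5-C6 breaks. C7-O5 rises to a double bond, C6-C2 rises to a double bond, and C2-C10 drops to a single bond. The allyl group of the product is therefore attached through C10, and C6 is its terminal methylene end.

The forecaster reasoned that O5, C7, C11, C10, C2 and C6 must adopt a cyclic arrangement. The forecaster expected a boat arrangement to cost more than a chair through eclipsing and flagpole-type interactions. The forecaster argued that losing the benzene ring should raise the intrinsic barrier above that of aliphatic cases. The forecaster reasoned that its barrier figure should be a chair estimate plus the extra cost of the boat. For the geometry, the forecaster pictured a slightly dissociative transition state. It reasoned that the breaking carbon-oxygen bond should be stretched beyond its equilibrium value, while the forming carbon-carbon bond should still be long. The forecaster argued that a boat should bring the reacting ends together less efficiently, so the forming bond should be somewhat longer than in a chair. The forecaster judged the dienone to lie close to the reactant in energy, so the transition state should sit roughly midway along the path.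

The calculation comes next, and here the level is ωB97M-V/def2-TZVP//B3LYP-D3(BJ)/def2-SVP in the gas phase, energies are told in electronic energy and a barrier is measured from the reactant at its lowest located minimum, save where something else is named. The climb from the ether comes out as a barrier of 45.3 kcal/mol above the reactant at its lowest located minimum, in electronic energy at ωB97M-V/def2-TZVP//B3LYP-D3(BJ)/def2-SVP in the gas phase. The blind forecast of 36.0 kcal/mol for the barrier in electronic energy above the reactant at its lowest located minimum at ωB97M-V/def2-TZVP//B3LYP-D3(BJ)/def2-SVP in the gas phase came out 9.3 kcal/mol too low. The overall step carries a reaction energy of 9.0 kcal/mol between the reactant and the product, each at its lowest located minimum, in electronic energy at ωB97M-V/def2-TZVP//B3LYP-D3(BJ)/def2-SVP in the gas phase. At this level the dienone lies further above the reactant than the forecaster expected.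

The boat saddle point has a single imaginary frequency of 326i cm-1. In the motion across it, C11-C10 makes up 58% of the stretching of the two forming and breaking bonds in the imaginary mode, and O5-C6 makes up 42% of the stretching of the two forming and breaking bonds in the imaginary mode. The forming bond has C11-C10 at 1.57 Å at the product end of the path and C11-C10 at 2.28 Å at the transition state. The forecast of 2.30 Å for C11-C10 came out 0.02 Å too long, which counts as a hit. The breaking bond has O5-C6 at 1.42 Å at the reactant end of the path and O5-C6 at 2.24 Å at the transition state. The forecast of 1.92 Å for O5-C6 came out 0.32 Å too short.

How far has each bond come? By bond order is meant the Wiberg bond order in the IAO basis, by charge the IAO charge, at B3LYP-D3(BJ)/def2-SVP. The two reacting bonds stand at a C11-C10 bond order of 0.33 at the transition state and an O5-C6 bond order of 0.23. Three other bonds show a C7-O5 bond order of 1.49, a C6-C2 bond order of 1.55 and a C8-C9 bond order of 1.49. Three bonds besides these show a C2-C10 bond order of 1.42, a C11-C7 bond order of 1.16 and a C11-C8 bond order of 1.30. The oxygen O5 carries -0.33 e on O5 at the reactant end of the path and -0.46 e on O5 at the transition state. At the other end of the breaking bond, C6 carries -0.04 e on C6 at the reactant end of the path and -0.17 e on C6 at the transition state. Along the path the bonds change in one stage. C11-C10 has made 35% of its change in bond order at the transition state, and O5-C6 has made 76% of its change in bond order. Along the path C11-C10 lags behind O5-C6, with a synchronicity of 0.64 at the transition state. The two forming and breaking bonds have made 55% of their change in bond order on average at the transition state. The blind forecast that the transition state would be central holds: this is a central transition state.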